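Question: for the rearrangement `C/[CH:1]=[CH:8]/[C:9](=O)[C:5](N)=O>>C[CH:1]([C:5](N)=O)[CH:8]=[C:9]=O`, what would one forecast from the structures alone for the barrier, for the two changing carbon-carbon distances and for the position of the transition state, and what does the calculation give?

On seeing the structures, the forecaster thought of a thermal shift of an acyl-type group over three atoms of one conjugated chain. The forecaster reasoned that a migration through a ring of four centres should be orbitally unfavourable in the geometry the molecule could reach. It reasoned that the transition state would therefore carry much bond breaking, and that it would have partly diradical character. The forecaster argued that the amide group could delocalise the developing radical character on the migrating carbon, and that the enone fragment would do likewise for the other three carbons. A methyl group at the receiving carbon was expected to add some stabilisation. The forecaster judged that the cost of a ketene in the product would be offset by an ordinary amide on a saturated carbon and by the end of the adjacent pair of carbonyl groups. The forecaster concluded that the energy change should be small, so that the transition state should be central and roughly symmetric in the two carbon-carbon bonds. Both bonds were expected to be stretched, the breaking one slightly longer than the forming one, and the barrier was expected to be high.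

Now the structures themselves. In the reactant `C/[CH:1]=[CH:8]/[C:9](=O)[C:5](N)=O` the amide carbon C5 is bonded to the ketone carbon C9. In the product `C[CH:1]([C:5](N)=O)[CH:8]=[C:9]=O` C5 is bonded to C1, the carbon that bears the methyl group. C5-C1 forms and C5-C9 breaks. C8-C1 drops to a single bond, and C9-C8 rises to a double bond, which makes C9 the central carbon of a ketene. The reacting atoms C1, C8, C9 and C5 form a ring of four atoms at the transition state.

The geometry comes next. The calculation gives lengths of 2.22 Å for C5-C1 and 2.11 Å for C5-C9 at the transition state. The breaking bond is the shorter of the two there, so the guess that it would be slightly longer does not hold. For what the bonds are worth there, by bond order is meant the Wiberg bond order in the IAO basis, by charge the IAO charge, at B3LYP-D3(BJ)/def2-SVP on the data set's geometries. The migrating carbon shows a bond order of 0.34 for C5-C1 at the transition state and a bond order of 0.33 for C5-C9. In the three-carbon chain the calculation gives a bond order of 1.47 for C9-C8 and a bond order of 1.27 for C8-C1. On how far each has come: C5-C1 has made 36% of its change in bond order, and C5-C9 has made 63% of its change in bond order. As an overall figure, on average the two forming and breaking bonds stand at 50% of their change in bond order. The charges found are 0.29 e on C5, 0.35 e on C9 and 0.00 e on C1.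

The energies need a convention: what follows is electronic energy at B3LYP-D3/TZVP in the gas phase wherever nothing else is named, with each barrier counted from the reactant as the data set optimised it on its own. Bond orders and charges are ours, at B3LYP-D3(BJ)/def2-SVP on the geometries of the RGD1 data set; the energies are that set's own, at B3LYP-D3/TZVP; the set assigned the saddle point to this reaction with a trained classifier, and it reports no path followed from it at a DFT level. For the forward direction the calculation gives a barrier in electronic energy at B3LYP-D3/TZVP in the gas phase (above the reactant as the data set optimised it on its own) that comes to 76.3 kcal/mol. Between the two sides it gives a 7.0 kcal/mol reaction energy in electronic energy at B3LYP-D3/TZVP in the gas phase (between the molecules of the two sides, each as the data set optimised it on its own). For the way back it gives a reverse barrier in electronic energy at B3LYP-D3/TZVP in the gas phase (above the product as the data set optimised it on its own) that comes to 69.4 kcal/mol.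

The verdicts follow, item by item. On the forming bond: the blind forecast of 2.15 Å for C5-C1 at the transition state is 0.07 Å shorter than the calculated value and counts as a hit. On the breaking bond: the forecast of 2.20 Å for C5-C9 is 0.09 Å longer than the calculated value and counts as a hit. On the position of the saddle point: the blind forecast that the transition state would be central holds: the saddle point is central. On the barrier: the blind forecast of 49.0 kcal/mol for the barrier in electronic energy at B3LYP-D3/TZVP in the gas phase (above the reactant as the data set optimised it on its own) lies 27.3 kcal/mol under the calculated value.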